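`C[C@@:6]1([CH:1]=O)[CH:5]=[CH:2][CH:9]=[C:7]1Cl>>C[C:6]1=[C:7](Cl)[CH:9]=[CH:2][C@H:5]1[CH:1]=O`

`C[C@:6]1([CH:1]=O)[CH:5]=[CH:2][CH:9]=[C:7]1c1cccnc1>>C[C:6]1=[C:7](c2cccnc2)[CH:9]=[CH:2][C@@H:5]1[CH:1]=O`

The two reactions shown share their class: either one, taken from left to right as drawn, is a [1,5]-sigmatropic shift of an acyl group around a cyclopentadiene ring.

The single change between the two structures is the group on C7: the chloro member carries a chlorine atom there, the 3-pyridyl member a 3-pyridyl group. On the left-hand side of each member stands a cyclopentadiene ring with C6 as its saturated ring atom, and C6 bears a methyl group and the formyl group, whose carbon is C1. On the right-hand side stands a cyclopentadiene ring with C5 as its saturated ring atom, and C5 bears the formyl group and a hydrogen atom. For both members the bond that the right-hand side has and the left-hand side lacks is C1-C5, and the bond that is gone is C1-C6. In the ring, C6-C7 and C2-C9 rise to double bonds, and C5-C2 and C9-C7 drop to single bonds. The changed group stands on C7 on both sides of each reaction. C7 is an end of C6-C7 and of C9-C7, so the group sits on an atom whose ring bonds change. C7 is also bonded to C6, which puts the group next to the atom at the ring end of C1-C6. C5, the ring end of C1-C5, is one atom further off, with C6 between it and C7.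

Which member has the lower, that is the more negative, reaction energy is said only for differences above 1.0 kcal/mol; the four reaction energies are electronic energies, computed for the gas phase; right-hand side less left-hand side, taken between the reactant and the product, each at its lowest located minimum: that is either member's reaction energy; the four numbers rest on the structures optimised at B3LYP-D3(BJ)/def2-SVP. The chloro member's reaction energy at B3LYP-D3(BJ)/def2-SVP amounts to -1.4 kcal/mol, the 3-pyridyl member's to 1.3 kcal/mol; the difference comes to 2.7 kcal/mol, and the lower value belongs to the chloro member. At ωB97M-V/def2-TZVP the reaction energy of the chloro member is -1.6 kcal/mol and that of the 3-pyridyl member 0.3 kcal/mol, so that the chloro member lies 1.9 kcal/mol lower. The 3-pyridyl member's reaction energy less the chloro member's equals the energy of an exchange on paper, in which the 3-pyridyl member's reaction runs forwards and the chloro member's backwards. The step from B3LYP-D3(BJ)/def2-SVP to ωB97M-V/def2-TZVP changes the reaction energy of the chloro member by -0.2 kcal/mol and that of the 3-pyridyl member by -1.0 kcal/mol; that takes the difference from +2.7 kcal/mol to +1.9 kcal/mol: a change of 0.8 kcal/mol. For 155 pairs from 129 reactions of the class, the median shift of a reaction energy is 0.6 kcal/mol in size, the median change of a difference 0.3 kcal/mol; eight in ten differences change by 0.7 kcal/mol or less; a lower member can be named at B3LYP-D3(BJ)/def2-SVP in 78 pairs: at ωB97M-V/def2-TZVP the same member is lower in 60, the other in none, and the call is too close in 18; that count includes this pair. On a further pair from this class, the difference at B3LYP-D3(BJ)/def2-SVP is kept as the estimate at ωB97M-V/def2-TZVP, with 0.7 kcal/mol either way covering eight cases out of ten; the lower member stays the lower in 60 of 78 pairs that can be ranked; the 0.3 kcal/mol of a difference compares with 0.6 kcal/mol for a reaction energy on its own: at least double; what is measured is the change of level, not the error of either level. For this pair the rule is off by 0.8 kcal/mol, a miss outside the 0.7 kcal/mol that covers eight pairs in ten; the chloro member stays the lower member, at B3LYP-D3(BJ)/def2-SVP and at ωB97M-V/def2-TZVP.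

How often such an estimate holds was counted on some computed cases of the class; for further cases it may hold less often.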